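How high is the barrier when one aromatic ring has to swing past its partner about the bond joining them? Start with the drawings and read the atoms around each axis before touching any energy. First drawing: `c1cc2s[c:4]([c:8]([c:7]2cc1COc1ccc([C@H](Cc2[nH]nnn2)C#CC)cc1)-[c:3]1[c:1](ccc[cH:2]1)C)[Cl:6]`, molecule A. Its C8-C3 bond joins the thiophene part of a benzothiophene to a benzene ring. Second drawing: `n1[cH:11][c:15](-[n:13]2[n:10]nc(C(C)=O)[c:12]2[CH3:9])[c:14](c(n1-c1ccccc1)=O)Cl`, molecule B. Its N13-C15 bond joins a triazole nitrogen to a pyridazinone carbon. In each the step is a turn around the bond linking two aromatic rings, through the plane. What is alike at the moving part: each end of the axis is a ring atom, and each of those atoms has a ring neighbour on either side. What differs there: the axis of molecule A runs from carbon to carbon, while that of molecule B runs from nitrogen to carbon, and the ring pairs are different. The energies and geometries come from a neural network potential named OrbMol v2. Molecule A goes first, working around the axis label by label. Next to the axis of molecule A, C4 bears a chlorine, C7 belongs to a fused ring, C1 bears a methyl group and C2 bears a hydrogen. In the flat form of molecule A C4 lines up with C2, and C7 with C1. In the form it leaves the twist of one ring against the other of molecule A is about 70°, at the transition state 9°, in the form it reaches about 70°. On the edge where C4 of molecule A faces C2, the closest contact at the saddle point is Cl6···H2 at 2.23 Å. Numbers mean gas-phase electronic energy, counted from the starting minimum. This passage costs a 32.7 kcal/mol barrier for molecule A. Each barrier comes from one starting conformer only. The end minus the start of molecule A comes to 0.1 kcal/mol, and the two count as level. Now molecule B, read in the same order. Around N13-C15 of molecule B, N10 is bare, C12 bears a methyl group, C11 bears a hydrogen and C14 bears a chlorine. In the flat form of molecule B C12 lines up with C11, and N10 with C14. The twist about N13-C15 of molecule B is about 60° in the form it leaves, 0° at the transition state and about 60° in the form it reaches. Where C12 of molecule B passes C11, the nearest approach is H9···H11 at 2.02 Å. The same kind of passage here comes with a 10.8 kcal/mol barrier for molecule B. The end minus the start of molecule B is 0.1 kcal/mol, too little to call one the lower. The potential was built to copy ωB97M-V with def2-TZVPD. Now put the pair side by side. Molecule B passes over a barrier 21.9 kcal/mol lower than that of molecule A. Back to the drawings for the rest of each structure: molecule A carries a tetrazole, an alkyne and a benzyl ether, and molecule B carries an acetyl group on the triazole and a phenyl group on the pyridazinone nitrogen. The molecules differ in more than the groups beside the axis. For my notes, each barrier goes with the edge pairing written down above for that molecule. A single transition state was computed for each molecule, and more may exist.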